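The forecaster thought first of the way the two molecules meet: a linear three-atom unit of carbon, nitrogen and oxygen closing onto a carbon-carbon double bond. The whole change is `C1CC1[C:1]#[N+:6][O-:9].CS[CH:8]=[CH2:2]>>CS[C@H:8]1[C:1](C2CC2)=[N:6][O:9][CH2:2]1`. As drawn, C1 carries the cyclopropyl group and a triple bond to N6, O9 carries the formal negative charge, C8 carries the methylthio group, and C2 is the methylene end of the alkene. C1-C8 forms and O9-C2 forms, which gives a five-membered ring in the product `CS[C@@H]1CON=C1C1CC1`.

For the height of the climb, the forecaster reasoned that bringing two molecules into one would cost entropy, so that the free-energy barrier should stand above the electronic one. The forecaster judged the sulfur substituent to make the alkene somewhat more reactive, and it thought that the cyclopropyl group would change the matter only mildly. For the geometry, the forecaster argued that the methylthio group on C8 could stabilise positive charge building up there. It reasoned further that the oxide would act through its carbon as an electrophile rather than through its oxygen as a nucleophile, so the carbon-carbon contact was expected to be the tighter of the two and the oxygen-carbon contact the more open. With both contacts still long, and with both molecules only mildly bent out of shape, the saddle point should in the forecaster's view lie near the reactant side of the path.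

To fix the names used from here on, partner A is `[O-:9][N+:6]#[C:1]C1CC1`, which bears C1, N6 and O9, and partner B is `[CH2:2]=[CH:8]SC`, which bears C2 and C8. According to the calculation, the path runs in one stage, and the reacting atoms form a ring of five atoms at the saddle point. The optimised saddle point has C1-C8 at 2.17 Å at the transition state. The forecast of 2.15 Å for C1-C8 is 0.02 Å shorter than the calculated value and counts as a hit. The other new contact appears in the same structure as O9-C2 at 2.28 Å. For this oxygen-carbon distance, the forecast of 2.45 Å for O9-C2 is 0.17 Å longer than the calculated value.

How far have the bonds come at that point? A convention is needed here: charges are IAO charges and bond orders are Wiberg bond orders in the IAO basis, at B3LYP-D3(BJ)/def2-SVP. By this measure, C1-C8 has made 32% of its change in bond order at the transition state, and O9-C2 has made 27% of its change in bond order. The computed summary is that on average the two forming bonds stand at 29% of their change in bond order. On the position of the saddle point along the path, the blind forecast that the transition state would be early holds: the transition state is early.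

The energies remain, and their convention is this: what follows is free energy (harmonic, 1 M) at ωB97M-V/def2-TZVP on geometries from B3LYP-D3(BJ)/def2-SVP in the gas phase wherever nothing else is named, with each barrier counted from the separated molecules. The choice of functional matters for the height of the climb: on the geometries optimised at B3LYP-D3(BJ)/def2-SVP, the saddle point's and those of the minima on both sides, the barrier in free energy (harmonic, 1 M) above the separated molecules in the gas phase comes to 22.0 kcal/mol at B3LYP-D3(BJ)/def2-SVP, 28.4 kcal/mol at B3LYP/6-31G(d), 27.4 kcal/mol at M06-2X/6-311+G(d,p), 29.5 kcal/mol at ωB97X-D/def2-TZVP and 26.7 kcal/mol at ωB97M-V/def2-TZVP. Turning to the barrier, the blind forecast of 22.0 kcal/mol for the barrier in free energy (harmonic, 1 M) above the separated molecules at ωB97M-V/def2-TZVP//B3LYP-D3(BJ)/def2-SVP in the gas phase lies 4.7 kcal/mol under the calculated value.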